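In `CC(C)c1cc[c:7](-[c:2]2[n:1][o:5][c:8](=O)[o:6]2)cc1>>CC(C)c1cc[c:7]([N:1]=[C:2]=[O:6])cc1.O=[C:8]=[O:5]`, which of the bonds C7-N1, C7-C2, N1-O5 and C8-O6 have to be made, which have to be broken, and what is the barrier of this step?

The step drawn here, read from left to right, is a loss of carbon dioxide from a dioxazolone to an isocyanate (the Lossen type).

C7-N1 has to form, while C7-C2, N1-O5 and C8-O6 have to break. That makes one bond formed and three broken. Two other bonds change their order in the same step: C2-O6 rises to a double bond, and O5-C8 rises to a double bond.

The reactant `CC(C)c1cc[c:7](-[c:2]2[n:1][o:5][c:8](=O)[o:6]2)cc1` consists of two rings joined by C7-C2. One is a benzene ring: C7 is one of its six carbons, and the carbon opposite C7 bears an isopropyl group. The other is the dioxazolone ring of five atoms, which runs from C2 through N1, O5, C8 and O6 and back to C2. C2 bears the aryl carbon C7 and has N1 and O6 as its ring neighbours. N1 stands between C2 and O5 and carries no substituent. C8 stands between O5 and O6 and carries a carbonyl oxygen outside the ring; this oxygen has no label. The isopropyl group and the other carbons of the benzene ring stand apart from every bond named here.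

Breaking N1-O5 and C8-O6 opens the ring at two places and divides it into two fragments: one holds C2, N1 and O6, the other holds C8, O5 and the carbonyl oxygen. The aryl group passes from C2 to N1.

The products are `CC(C)c1cc[c:7]([N:1]=[C:2]=[O:6])cc1` and `O=[C:8]=[O:5]`. In the isocyanate, C7 bears N1, and C2 stands between N1 and O6; in carbon dioxide, C8 stands between O5 and the unlabelled oxygen.

Both barriers count from the reactant at its lowest located minimum, at B3LYP-D3(BJ)/def2-SVP, with geometries and harmonic frequencies of that level, as an ideal gas at 298.15 K and 1 atm; in this class one molecule passes through the saddle point. The Gibbs free energy of activation is the electronic barrier plus the changes in zero-point energy and thermal enthalpy, plus the entropy term, which is minus the temperature times the change in entropy. 42.0 kcal/mol in electronic energy, 37.4 kcal/mol in free energy: a correction of -4.6 kcal/mol. One molecule keeps its translation and nearly all its rotation: the entropy term alone comes to -2.1 kcal/mol. 233 reactions of the class are counted: their median correction is -4.2 kcal/mol, and four of five run from -4.8 kcal/mol to -3.7 kcal/mol; here it lies inside that range. For a further reaction of the class: its electronic barrier less 4.2 kcal/mol, margin 0.6 kcal/mol: enough in at least four of five counted reactions. 42.0 kcal/mol less 4.2 kcal/mol leaves 37.8 kcal/mol; computed: 37.4 kcal/mol; the gap, 0.4 kcal/mol, lies inside the margin.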